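`[CH:7]#[N+:9][CH2-:8].C[C:4](C=O)=[CH2:1]`

What does exchanging one group on the partner of `[CH:7]#[N+:9][CH2-:8]` do to the barrier and to the transition state of this ring closure?

The single change sits on C4: the formyl member starts from `[CH2:1]=[C:4](C)C=O`, with a formyl group on that carbon, and the methoxy member starts from `[CH2:1]=[C:4](C)OC`, with a methoxy group in the same place. Each partner also has a methyl group on C4 and a methylene end, C1. The changed group therefore stands directly on a reacting atom, one that acquires a new bond.

In both members, C7-C4 and C8-C1 form, C4-C1 drops to a single bond, and C7-N9 drops from a triple to a double bond. The products, `C[C@@]1(C=O)C=NCC1` and `CO[C@@]1(C)C=NCC1`, each contain a five-membered ring.

Three questions are open. How high is the barrier in each member? Does the group on C4 touch only the bond at its own carbon, or the bond at C1 as well? Where does each step end?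

What follows is electronic energy at ωB97M-V/def2-TZVP on geometries from B3LYP-D3(BJ)/def2-SVP in the gas phase wherever nothing else is named, with each barrier counted from the separated molecules. In the calculation, going from the formyl member to the methoxy member raises the barrier in electronic energy above the separated molecules at ωB97M-V/def2-TZVP//B3LYP-D3(BJ)/def2-SVP in the gas phase by 9.8 kcal/mol, from 3.8 kcal/mol to 13.6 kcal/mol.

The transition states come next, one bond at a time. Bond orders are Wiberg bond orders in the IAO basis, at B3LYP-D3(BJ)/def2-SVP. The bond to start from is the one at the carbon carrying the change. For C7-C4, the share of its change in bond order that C7-C4 has made at the transition state of the methoxy member, 24%, is larger than that at the transition state of the formyl member, 16%.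

C1 is bonded to C4, and the second new bond starts there. For C8-C1, the share of its change in bond order that C8-C1 has made at the transition state of the formyl member, 27%, and that at the transition state of the methoxy member, 29%, are about the same.

Now both forming bonds can be viewed as a pair. Across the two members, the mean share of their change in bond order that the two forming bonds have made at the transition state of the methoxy member, 27%, is larger than that at the transition state of the formyl member, 21%. Within the methoxy member, C8-C1 and C7-C4 are about equally far along at the transition state of the methoxy member.

How evenly do the two bonds change in each member? The computed values show that the synchronicity at the transition state of the formyl member, 0.75, is smaller than that at the transition state of the methoxy member, 0.91. As for the position on the path, the transition state is early in both members.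

Where does each step end? Between the separate molecules of the two sides, the reaction energy in electronic energy between the separate, relaxed molecules of the two sides at ωB97M-V/def2-TZVP//B3LYP-D3(BJ)/def2-SVP in the gas phase for the formyl member, -71.4 kcal/mol, is lower than that for the methoxy member, -69.5 kcal/mol.

The answer closes with a second pair of barriers: the barrier in electronic energy above the separated molecules at B3LYP-D3(BJ)/def2-SVP in the gas phase for the methoxy member, 10.7 kcal/mol, is higher than that for the formyl member, 0.9 kcal/mol.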